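`C1COC([C:6]#[N+:5][S-:3])O1.C[C:7](C)=[N:4]CC#N`

What happens to the barrier and to the transition state of this ring closure when the propyl group on C6 gives way to a 1,3-dioxolan-2-yl group?

The 1,3-dioxolan-2-yl member runs as `C1COC([C:6]#[N+:5][S-:3])O1.C[C:7](C)=[N:4]CC#N>>C[C:7]1(C)[S:3][N:5]=[C:6](C2OCCO2)[N:4]1CC#N`, the propyl member as `CCC[C:6]#[N+:5][S-:3].C[C:7](C)=[N:4]CC#N>>CCC[C:6]1=[N:5][S:3][C:7](C)(C)[N:4]1CC#N`. Both members share the reactant `C[C:7](C)=[N:4]CC#N`. They differ only in the group on C6: the other reactant is `[S-:3][N+:5]#[C:6]C1OCCO1` in the one case and `CCC[C:6]#[N+:5][S-:3]` in the other. Reading the labels, C6-N4 and S3-C7 form in the same step, closing a ring through C6, N4, C7, S3 and N5. N4-C7 drops to a single bond. C6-N5, drawn triple in the reactant, is drawn double in the product.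

The group that varies stands directly on C6, an atom that gains a bond. In the 1,3-dioxolan-2-yl member the carbon bound to C6 carries two ring oxygens; in the propyl member it is a methylene carbon.

Three questions are open. Does the barrier move, and in which direction? Do C6-N4, at the carbon carrying the group, and S3-C7, at the other end of the new ring, respond differently? How evenly do the new bonds change, and where does the step end?

For the energies that come next, unless the sentence names something else, read every energy as electronic energy at ωB97M-V/def2-TZVP on geometries from B3LYP-D3(BJ)/def2-SVP in the gas phase and every barrier as measured from the separated molecules. The barrier comes at once: from the propyl member to the 1,3-dioxolan-2-yl member the barrier in electronic energy above the separated molecules at ωB97M-V/def2-TZVP//B3LYP-D3(BJ)/def2-SVP in the gas phase goes down by 3.0 kcal/mol, from 4.0 kcal/mol to 1.0 kcal/mol.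

Now the two transition states. The bond orders are of Wiberg's kind, in the IAO basis, at B3LYP-D3(BJ)/def2-SVP. In the calculation, the transition state is early in both members.

The bond to ask about now is C6-N4, the new bond on the atom that carries the varied group; then comes S3-C7. How far has each come in the two members? The two members are about the same in the mean share of their change in bond order that the two forming bonds have made, the share of its change in bond order that C6-N4 has made and the share of its change in bond order that S3-C7 has made, all at the transition state.

How evenly do the bonds change? Here the calculation has the synchronicity at the transition state of the propyl member, 0.88, is larger than that at the transition state of the 1,3-dioxolan-2-yl member, 0.80.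

And where does the step end? For the two products, the reaction energy in electronic energy between the separate, relaxed molecules of the two sides at ωB97M-V/def2-TZVP//B3LYP-D3(BJ)/def2-SVP in the gas phase for the propyl member, -44.5 kcal/mol, is higher than that for the 1,3-dioxolan-2-yl member, -49.0 kcal/mol.

A second look at the two barriers closes the answer: the barrier in electronic energy above the separated molecules at B3LYP-D3(BJ)/def2-SVP in the gas phase for the propyl member, -1.8 kcal/mol, is higher than that for the 1,3-dioxolan-2-yl member, -5.5 kcal/mol.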